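Here is the step on the board: `CC[C:1]1=[CH:8][C:5](=O)[C:3]1(C)C>>CC[C:1]([CH:8]=[C:5]=O)=[C:3](C)C`. The forecaster thought at once that the small ring would open in one concerted event with no intermediate.

Let us read what is drawn before we follow that thought any further. On the left, four carbons make the ring: C1, C8, C5 and C3. C1 carries the ethyl group and is doubly bonded to C8, C5 carries the carbonyl oxygen, and C3 carries two methyl groups. C5-C3 breaks. C5-C8 rises to a double bond, C1-C3 rises to a double bond, and C8-C1 drops to a single bond. The step drawn here, read from left to right, is an electrocyclic ring opening of a cyclobutenone to a vinylketene.

Now we take the forecaster's reasoning toward a barrier. The forecaster reasoned that opening the small ring and gaining a conjugated vinylketene should carry the step. The forecaster reasoned that the two methyl groups on C3 would rotate outward as C5-C3 stretched, and that this should lower the barrier, but the premise is mistaken: they share a carbon, so one must turn inward as the other turns outward. The forecaster judged that the ethyl group on C1 should slightly stabilize the new double bond. It argued that the carbonyl at C5 would keep the electronic reorganization smooth. The forecaster judged that these points should allow one firm figure for the barrier in free energy.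

Then we come to the geometry at the saddle point. The forecaster pictured the breaking bond as elongated but still partly there, with the new pi bonds only partly formed. The forecaster concluded that the transition state should be central, and it inferred one definite distance for C5-C3.

With that on the left of the board, we turn to the calculation, and energies come next. The level is ωB97M-V/def2-TZVP//B3LYP-D3(BJ)/def2-SVP in the gas phase and the energies are given in free energy (harmonic, 1 M), unless something else is named; a barrier is counted from the reactant at its lowest located minimum. Between the two ends of the step the calculation has a 1.0 kcal/mol reaction energy in free energy (harmonic, 1 M) between the separate, relaxed molecules of the two sides at ωB97M-V/def2-TZVP//B3LYP-D3(BJ)/def2-SVP in the gas phase. For the climb itself we write down a 30.1 kcal/mol barrier in free energy (harmonic, 1 M) above the reactant at its lowest located minimum at ωB97M-V/def2-TZVP//B3LYP-D3(BJ)/def2-SVP in the gas phase. The blind forecast of 27.0 kcal/mol for the barrier in free energy (harmonic, 1 M) above the reactant at its lowest located minimum at ωB97M-V/def2-TZVP//B3LYP-D3(BJ)/def2-SVP in the gas phase was 3.1 kcal/mol too low.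

As for the course of the step, the path has a single stage. We can go to the breaking bond. Along the path we read a C5-C3 distance of 1.57 Å at the reactant end of the path and then a C5-C3 distance of 2.10 Å at the transition state. The forecast of 2.15 Å for C5-C3 was 0.05 Å too long, which counts as a hit.

Next we look at the electrons on the board. Charges are IAO charges and bond orders are Wiberg bond orders in the IAO basis, at B3LYP-D3(BJ)/def2-SVP. On the carbonyl carbon we write a charge of 0.37 e on C5 at the reactant end of the path and then a charge of 0.38 e on C5 at the transition state. At the other end of the breaking bond we write a charge of -0.01 e on C3 at the reactant end of the path and then a charge of -0.04 e on C3 at the transition state.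

The four changing bonds come next, with C5-C3 with a bond order of 0.40 and C8-C1 with a bond order of 1.36. Beside these we write C5-C8 with a bond order of 1.37 and C1-C3 with a bond order of 1.29. C5-C3 stands at 58% of its change in bond order. The blind forecast that the transition state would be central holds: this is a central transition state.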